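`CC(=O)O[C:3]([CH:6]=[CH2:9])=[CH2:2].N#C[C:5]#[C:4]C#N>>CC(=O)O[C:3]1=[CH:6][CH2:9][C:5](C#N)=[C:4](C#N)[CH2:2]1`

`C1CC1[C:3]([CH:6]=[CH2:9])=[CH2:2].N#C[C:5]#[C:4]C#N>>N#C[C:5]1=[C:4](C#N)[CH2:2][C:3](C2CC2)=[CH:6][CH2:9]1`

Each of the two reactions drawn here, read from left to right, is a Diels-Alder reaction with an alkyne as the dienophile.

In both reactions the dienophile is the same alkyne, whose carbons C4 and C5 each carry a cyano group, and the diene has the same chain of four carbons, C2, C3, C6 and C9, with double bonds C3-C2 and C9-C6 joined by the single bond C6-C3. Two new bonds form in each reaction, C9-C5 and C2-C4, between the ends of the diene and the two alkyne carbons. No bond breaks in either reaction. C6-C3 rises to a double bond, C9-C6 and C3-C2 each drop to a single bond, and C5-C4, a triple bond in the alkyne, drops to a double bond. The one group that differs stands on C3: the acetoxy member has an acetoxy group there, joined through its oxygen atom, and the cyclopropyl member has a cyclopropyl ring, joined through one ring carbon. C3 is an inner carbon of the diene. It forms neither new bond, and it is directly bonded to C2, which forms C2-C4. The products are cyclohexa-1,4-dienes: each has a six-membered ring of C2, C3, C6, C9, C5 and C4, with double bonds C6-C3 and C5-C4, a cyano group on each of C4 and C5, and the varied group on C3.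

At 1.0 kcal/mol or less a gap counts as too close to call; both members' barriers are counted from the separated molecules; the energies at both levels rest on the geometries optimised at B3LYP-D3(BJ)/def2-SVP; the barriers are given in electronic energy, in the gas phase. At B3LYP/def2-SVP, the acetoxy member has a barrier of 20.5 kcal/mol and the cyclopropyl member one of 17.5 kcal/mol; the gap is 3.0 kcal/mol, and the lower barrier is the cyclopropyl member's. The barriers at B3LYP-D3(BJ)/def2-SVP are 11.0 kcal/mol for the acetoxy member and 8.8 kcal/mol for the cyclopropyl member; between the two lies a gap of 2.2 kcal/mol, the cyclopropyl member being the lower. The change from B3LYP/def2-SVP to B3LYP-D3(BJ)/def2-SVP moves the acetoxy member's barrier by -9.5 kcal/mol and the cyclopropyl member's by -8.7 kcal/mol; with its sign, as the cyclopropyl member's barrier less the acetoxy member's, the gap reads -3.0 kcal/mol and then -2.2 kcal/mol: a move of 0.8 kcal/mol. Over 67 counted pairs, made of 89 reactions of this class, a single barrier moves by a median of 8.7 kcal/mol, the gap of a pair by a median of 0.3 kcal/mol, signs left aside; eight of ten gaps stay within 0.9 kcal/mol; the order that is called at B3LYP/def2-SVP, in 44 pairs, stands at B3LYP-D3(BJ)/def2-SVP in 41, is turned round in none and is too close to call in 3; this pair is one of those counted. If a further pair of this class is in question, the gap at B3LYP-D3(BJ)/def2-SVP is estimated as the gap at B3LYP/def2-SVP, plus or minus 0.9 kcal/mol in eight cases of ten; a barrier by itself moves by 8.7 kcal/mol in the median, at least twice as far as a gap (0.3 kcal/mol); none of these numbers says how accurate either level is. This pair's own move of the gap, 0.8 kcal/mol, lies within the 0.9 kcal/mol that covers eight cases of ten; the order of the two holds, with the cyclopropyl member the lower at B3LYP/def2-SVP as at B3LYP-D3(BJ)/def2-SVP.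

How often such an estimate holds was counted on some computed cases of the class; for further cases it may hold less often.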